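The five-membered ring of `O=[c:1]1[o:3][n:9][c:7](-[c:6]2ccc(C(F)F)cc2)[o:8]1` holds C1, O3, N9, C7 and O8. C1 bears the exocyclic carbonyl oxygen and stands between the two ring oxygens, O3 and O8. C7 stands between N9 and O8 and bears a benzene ring through C6, and that ring carries a difluoromethyl group para to C6. N9 has no substituent and is joined to O3 in the ring. The step is drawn as `O=[c:1]1[o:3][n:9][c:7](-[c:6]2ccc(C(F)F)cc2)[o:8]1>>O=[C:1]=[O:3].FC(F)c1cc[c:6]([N:9]=[C:7]=[O:8])cc1`. The step drawn here, read from left to right, is a loss of carbon dioxide from a dioxazolone to an isocyanate (the Lossen type).

Which bonds have to change? On the left C6 is joined to C7, on the right to N9, so C6-N9 forms and C6-C7 breaks. N9-O3 breaks and C1-O8 breaks, and C1 leaves with O3 and the carbonyl oxygen as carbon dioxide. C7-O8 rises to a double bond in the isocyanate, and O3-C1 rises to a double bond in the carbon dioxide.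

How high is the saddle point of this step, and what is the energy of the whole step? The saddle point and the minima on both sides were optimised at B3LYP-D3(BJ)/def2-SVP, and every other level is a single point on those geometries. For the energies, the level is B3LYP-D3(BJ)/def2-SVP in the gas phase and the energies are given in electronic energy, unless something else is named; a barrier is counted from the reactant at its lowest located minimum. The calculation finds a 42.4 kcal/mol barrier in electronic energy above the reactant at its lowest located minimum at B3LYP-D3(BJ)/def2-SVP in the gas phase. The step as a whole carries a reaction energy in electronic energy between the separate, relaxed molecules of the two sides at B3LYP-D3(BJ)/def2-SVP in the gas phase that comes to -41.7 kcal/mol.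

What does a single point at B3LYP/6-31G(d) give? Computed that way, the step has a 41.8 kcal/mol barrier in electronic energy above the reactant at its lowest located minimum at B3LYP/6-31G(d)//B3LYP-D3(BJ)/def2-SVP in the gas phase. Its account of the whole step holds a reaction energy in electronic energy between the separate, relaxed molecules of the two sides at B3LYP/6-31G(d)//B3LYP-D3(BJ)/def2-SVP in the gas phase that comes to -40.0 kcal/mol. How far does that barrier stand from the one before? In electronic energy in the gas phase, the change from B3LYP-D3(BJ)/def2-SVP to B3LYP/6-31G(d)//B3LYP-D3(BJ)/def2-SVP moves the barrier, counted from the reactant at its lowest located minimum, by 0.6 kcal/mol, which counts as about the same.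

What remains is the single point at M06-2X/def2-TZVP, where both the functional and the basis set differ. Here the step has a 49.8 kcal/mol barrier in electronic energy above the reactant at its lowest located minimum at M06-2X/def2-TZVP//B3LYP-D3(BJ)/def2-SVP in the gas phase. For the two sides there is a reaction energy in electronic energy between the separate, relaxed molecules of the two sides at M06-2X/def2-TZVP//B3LYP-D3(BJ)/def2-SVP in the gas phase that comes to -40.2 kcal/mol. And the shift of this barrier? In electronic energy in the gas phase, the change from B3LYP-D3(BJ)/def2-SVP to M06-2X/def2-TZVP//B3LYP-D3(BJ)/def2-SVP raises the barrier, counted from the reactant at its lowest located minimum, by 7.4 kcal/mol.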